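A: Here is the step as drawn: `[H]/[N:4]=[C:5](\C)[NH:1][CH:3]=[O:7]>>[O+:7]#[C-:3].C[C+:5]([NH2:4])[NH-:1]`. Which of the bonds that form or break has come furthest at the transition state?

B: Read me the drawing before any numbers.

A: The reactant `[H]/[N:4]=[C:5](\C)[NH:1][CH:3]=[O:7]` is an open chain. A formyl group, made of C3, its hydrogen H3 and its oxygen O7, hangs on the nitrogen N1. N1 is also bonded to C5, and C5 carries a methyl group and a double bond to the imine nitrogen N4. The products are `[O+:7]#[C-:3]` and `C[C+:5]([NH2:4])[NH-:1]`.

B: Then the formyl carbon parts from its hydrogen and its nitrogen.

A: Yes. C3-H3 breaks and N1-C3 breaks. N4-H3 forms, and the hydrogen ends up on what was the imine nitrogen. C3 keeps only O7.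

B: And the atoms that take part at the saddle point?

A: Five of the six named atoms form a ring there: N4, C5, N1, C3 and H3. O7 stands outside it, attached to C3.

B: What do the ends of the path look like?

A: In the calculation, at the product end of the path the product molecules lie side by side in one complex.

B: The charges, then.

A: In e, and in the order reactant end of the path, transition state, product end, the named atoms bear these IAO charges, at B3LYP-D3(BJ)/def2-SVP: C5 0.27, 0.31, 0.28; N4 -0.49, -0.46, -0.49; H3 0.13, 0.23, 0.27; C3 0.32, 0.11, 0.16; N1 -0.32, -0.35, -0.52; O7 -0.44, -0.37, -0.18.

B: Which atom stands out on the way up?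

A: The formyl carbon, the atom between N1, H3 and O7: among the named atoms C3 has become more negative by 0.21 e on the way to the transition state, more than any other.

B: How much of the whole change in charge is done at that point?

A: By the computed charges, about half of the shift in charge on the named atoms is done by the transition state.

B: Now the bonds.

A: The Wiberg bond orders (IAO basis, at B3LYP-D3(BJ)/def2-SVP) of the bonds that change, each at the reactant end of the path, at the transition state and at the product end: N4-H3 0.01, 0.52, 0.88; C3-H3 0.89, 0.37, 0.02; N1-C3 1.14, 0.79, 0.04; C5-N4 1.84, 1.49, 1.18; C5-N1 1.08, 1.38, 1.78; C3-O7 1.81, 2.01, 2.50.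

B: That brings us back to your opening question.

A: By these bond orders, of the bonds that form or break, C3-H3, which breaks, has come furthest at the transition state, 59% of its change in bond order, and N1-C3, which breaks, least, 32%.

B: Does the motion at the saddle point involve the same hydrogen?

A: From the frequencies at the optimised structure, the transition state has a single imaginary frequency of 1233i cm-1; of the stretching of the three forming and breaking bonds in that mode C3-H3 makes up the largest share, 55%.

B: How high is the climb?

A: The calculation gives a barrier in electronic energy above the minimum at the reactant end of the path at ωB97M-V/def2-TZVP//B3LYP-D3(BJ)/def2-SVP in the gas phase that comes to 43.0 kcal/mol.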